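Two bonds to make and two to break in `C[C@H:4](c1ncco1)[OH:1].COC[N:8]=[CH2:5]>>C[C:4](c1ncco1)=[O:1].COC[NH:8][CH3:5]`: H4-C5 and H1-N8 form, H4-C4 and O1-H1 break. As drawn, from left to right, this step is an uncatalysed transfer of two hydrogens from an alcohol to an imine.

Read the left side as a chemist reads any starting material. C4 holds a methyl group, the five-membered ring with its nitrogen and oxygen, O1 and H4. O1 carries H1. In the other partner, C5 is a methylene end, double-bonded to N8, and N8 carries the methoxymethyl group. On the right side, the former H4 sits on C5 and the former H1 sits on N8. C4-O1 rises to a double bond, and C5-N8 drops to a single bond. The ketone `CC(=O)c1ncco1` and the amine `CNCOC` are what come out. No bond in the five-membered ring or in the methoxymethyl group is made or broken as drawn.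

The saddle point between these two sides and the minima on both sides were optimised at B3LYP-D3(BJ)/def2-SVP, and every other level here is a single point on those structures. A barrier always comes with a level attached, so three questions are open. How high is this barrier at the geometry's own level? What do the other levels give for it? And how far does each of them lie from the number at the geometry's own level?

Unless the sentence names something else, read every energy as electronic energy at B3LYP-D3(BJ)/def2-SVP in the gas phase and every barrier as measured from the separated molecules. The calculation gives the step a barrier of 16.8 kcal/mol at B3LYP-D3(BJ)/def2-SVP in the gas phase, in electronic energy, above the separated molecules. Change the basis set alone, with a single point on those structures, and the step carries a barrier of 22.9 kcal/mol at B3LYP-D3(BJ)/def2-TZVP//B3LYP-D3(BJ)/def2-SVP in the gas phase, in electronic energy, above the separated molecules. Change the functional alone, again as a single point, and it carries a barrier of 16.0 kcal/mol at PBE0-D3(BJ)/def2-SVP//B3LYP-D3(BJ)/def2-SVP in the gas phase, in electronic energy, above the separated molecules.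

Now the energy of the whole step, from left to right. The calculation puts the step at a reaction energy of -14.4 kcal/mol at B3LYP-D3(BJ)/def2-SVP in the gas phase, in electronic energy, between the separate, relaxed molecules of the two sides. With the other basis set, the step has a reaction energy of -13.2 kcal/mol at B3LYP-D3(BJ)/def2-TZVP//B3LYP-D3(BJ)/def2-SVP in the gas phase, in electronic energy, between the separate, relaxed molecules of the two sides. With the other functional, it has a reaction energy of -14.3 kcal/mol at PBE0-D3(BJ)/def2-SVP//B3LYP-D3(BJ)/def2-SVP in the gas phase, in electronic energy, between the separate, relaxed molecules of the two sides.

That leaves the distance between the barriers, taken level by level in the same order. With B3LYP-D3(BJ)/def2-SVP as the reference, B3LYP-D3(BJ)/def2-TZVP//B3LYP-D3(BJ)/def2-SVP gives a barrier, counted from the separated molecules, that is 6.1 kcal/mol higher, in electronic energy in the gas phase. For the remaining level, with B3LYP-D3(BJ)/def2-SVP as the reference, PBE0-D3(BJ)/def2-SVP//B3LYP-D3(BJ)/def2-SVP moves the barrier, counted from the separated molecules, by no more than 0.8 kcal/mol, in electronic energy in the gas phase: the two values count as about the same.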